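How high is the barrier of this boron shift, and which of its many numbers is the barrier?

Start with the groups in the drawing, `CO[B:6](OC)[CH2:8]/[CH:7]=[CH:5]/c1ccncc1>>CO[B:6](OC)[C@H:5](c1ccncc1)[CH:7]=[CH2:8]`, where B6 carries two methoxy groups and is bonded to the methylene end C8, C7 is the middle carbon of the allyl unit, and C5 carries the pyridine ring. As drawn, from left to right, this step is a 1,3-borotropic shift of an allylboron compound. The B6-C5 bond forms and the B6-C8 bond breaks. C8-C7 rises to a double bond and C7-C5 drops to a single bond.

What should such a move cost? The forecaster reasoned that the oxygen lone pairs of the two methoxy groups would donate into the empty orbital on boron. It reasoned that boron would then be a poor acceptor. The forecaster concluded that the barrier would be raised by this. For the two ends of the step, the forecaster argued that moving the double bond out of conjugation with the ring would cost energy. It reasoned that the monosubstituted alkene of the product would add to that cost. The forecaster concluded that the step should be uphill and the branched isomer should be the less stable one.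

Now for the scale: what follows is electronic energy at ωB97M-V/def2-TZVP on geometries from B3LYP-D3(BJ)/def2-SVP in the gas phase wherever nothing else is named, with each barrier counted from the reactant at its lowest located minimum. The calculation finds a 42.0 kcal/mol barrier in electronic energy above the reactant at its lowest located minimum at ωB97M-V/def2-TZVP//B3LYP-D3(BJ)/def2-SVP in the gas phase for this shift. On the height of the climb, the blind forecast of 31.0 kcal/mol for the barrier in electronic energy above the reactant at its lowest located minimum at ωB97M-V/def2-TZVP//B3LYP-D3(BJ)/def2-SVP in the gas phase was 11.0 kcal/mol too low.

That figure is the first of several for one and the same saddle point, each correct for its own kind of energy. Adding zero-point energy brings us to a 40.8 kcal/mol barrier in electronic energy with zero-point energy above the reactant at its lowest located minimum at ωB97M-V/def2-TZVP//B3LYP-D3(BJ)/def2-SVP in the gas phase.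

The enthalpy of activation is the enthalpy difference between saddle point and reactant, with the thermal energy of the vibrations and the pressure-volume term counted beside the zero-point energy. For this step the saddle point stands at a 40.3 kcal/mol barrier in enthalpy above the reactant at its lowest located minimum at ωB97M-V/def2-TZVP//B3LYP-D3(BJ)/def2-SVP in the gas phase. Going from electronic energy to enthalpy at B3LYP-D3(BJ)/def2-SVP in the gas phase lowers the barrier, counted from the reactant at its lowest located minimum, by 1.7 kcal/mol.

Free energy comes next, with a 43.2 kcal/mol barrier in free energy (harmonic, 1 atm) above the reactant at its lowest located minimum at ωB97M-V/def2-TZVP//B3LYP-D3(BJ)/def2-SVP in the gas phase. Going from electronic energy to free energy (harmonic, 1 atm) at B3LYP-D3(BJ)/def2-SVP in the gas phase raises the barrier, counted from the reactant at its lowest located minimum, by 1.1 kcal/mol. Changing how the soft vibrations are handled gives a 42.1 kcal/mol barrier in free energy (low modes after Grimme, 1 atm) above the reactant at its lowest located minimum at ωB97M-V/def2-TZVP//B3LYP-D3(BJ)/def2-SVP in the gas phase. The remaining choice is the standard state, where the two free energies stand at a 43.2 kcal/mol barrier in free energy (harmonic, 1 M) above the reactant at its lowest located minimum at ωB97M-V/def2-TZVP//B3LYP-D3(BJ)/def2-SVP in the gas phase and a 42.1 kcal/mol barrier in free energy (low modes after Grimme, 1 M) above the reactant at its lowest located minimum at ωB97M-V/def2-TZVP//B3LYP-D3(BJ)/def2-SVP in the gas phase.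

Where does the step lead? The path ends with a reaction energy of 3.7 kcal/mol in electronic energy between the minima at the two ends of the path at ωB97M-V/def2-TZVP//B3LYP-D3(BJ)/def2-SVP in the gas phase. Its ends also show a reaction energy of 5.1 kcal/mol in electronic energy between the minima at the two ends of the path at B3LYP-D3(BJ)/def2-SVP in the gas phase. The two sides have a reaction energy of 3.8 kcal/mol in electronic energy between the separate, relaxed molecules of the two sides at ωB97M-V/def2-TZVP//B3LYP-D3(BJ)/def2-SVP in the gas phase. The blind forecast of 5.0 kcal/mol for the reaction energy in electronic energy between the separate, relaxed molecules of the two sides at ωB97M-V/def2-TZVP//B3LYP-D3(BJ)/def2-SVP in the gas phase was 1.2 kcal/mol too high, which counts as a hit.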